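`O=[c:5]1[o:2][c:4](-c2ccc(-c3ccc(F)cc3)o2)[n:8][s:3]1`

Notes to self on this ring. C4 carries a furan ring, and that furan in turn carries a fluorophenyl group. C5 carries the exocyclic carbonyl oxygen and sits between O2 and S3. N8 links C4 to S3. The ring has five atoms.

Written out, the step is `O=[c:5]1[o:2][c:4](-c2ccc(-c3ccc(F)cc3)o2)[n:8][s:3]1>>O=[C:5]=[O:2].Fc1ccc(-c2ccc([C:4]#[N+:8][S-:3])o2)cc1`. The step drawn here, read from left to right, is a loss of carbon dioxide from a 1,3,4-oxathiazol-2-one to a nitrile sulfide. Two ring bonds break, C4-O2 and S3-C5. C5 and O2 end up in carbon dioxide, and C4, N8 and S3 end up in the nitrile sulfide with the furan still on C4.

The forecaster reasoned that the two bonds to break are ordinary single bonds. It expected the stability of carbon dioxide to be offset by a weakly bound nitrile sulfide dipole. The conjugation of the furan and fluorophenyl groups was thought to stabilise the nitrile sulfide and lower the barrier. The forecaster judged the bond from soft sulfur to the carbonyl carbon to be the weaker one. It reasoned that stretching S3-C5 first would let C5 develop carbon dioxide character and let sulfur take on negative charge. C4-O2 was thought to gain from conjugation with the nitrogen and the aryl system, and it should break second within the same motion. A roughly thermoneutral step should have its transition state near the middle of the path. With one transition state and no intermediate, the path should run in a single stage.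

Now along the path. For all that comes, energies are given in electronic energy at B3LYP-D3(BJ)/def2-SVP in the gas phase, unless something else is named, and a barrier is counted from the minimum at the reactant end of the path. For the bonds, bond orders are Wiberg bond orders in the IAO basis.

The two bonds to watch are C4-O2 and S3-C5. At 4% of the stretch of the path in which the bonds change the electronic energy at B3LYP-D3(BJ)/def2-SVP in the gas phase is 9.7 kcal/mol above the minimum at the reactant end of the path, with C4-O2 at 1.48 Å (bond order 0.93), S3-C5 at 1.86 Å (0.96).

Where does the transition state lie? The transition state lies at 48% of the stretch of the path in which the bonds change. The blind forecast that the transition state would be central does not hold: judged by how far the bond changes have come at the transition state, 61% on average (under 40% early, over 60% late), the transition state is late; the per cent of the stretch says where it lies on the way, which is another measure.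

How high is the saddle point? The calculation gives a barrier in electronic energy above the minimum at the reactant end of the path at ωB97M-V/def2-TZVP//B3LYP-D3(BJ)/def2-SVP in the gas phase that comes to 42.9 kcal/mol. The path itself has a barrier in electronic energy above the minimum at the reactant end of the path at B3LYP-D3(BJ)/def2-SVP in the gas phase that comes to 35.0 kcal/mol. The blind forecast of 34.0 kcal/mol for the barrier in electronic energy above the minimum at the reactant end of the path at B3LYP-D3(BJ)/def2-SVP in the gas phase came out 1.0 kcal/mol too low, which counts as a hit.

And do C4-O2 and S3-C5 change together or one after the other? The blind forecast that S3-C5 would change before C4-O2 along the path does not hold: along the path C4-O2 changes before S3-C5. Taking each bond by itself, C4-O2 reaches half of its change at 33% of the stretch of the path in which the bonds change, while S3-C5 reaches half of its change at 50% of that stretch. The blind forecast that the path would run in one stage holds: along the path the bonds change in one stage.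

Past the saddle point, look at C4-O2 and S3-C5 again. At 75% of the stretch of the path in which the bonds change the electronic energy at B3LYP-D3(BJ)/def2-SVP in the gas phase is 28.4 kcal/mol above the minimum at the reactant end of the path, with C4-O2 at 2.30 Å (bond order 0.06), S3-C5 at 2.44 Å (0.26). The point at 75% of that stretch is not the path's end: its energy stands 20.7 kcal/mol above the minimum at the product end of the path. The whole step comes with a reaction energy of 7.7 kcal/mol in electronic energy between the minima at the two ends of the path at B3LYP-D3(BJ)/def2-SVP in the gas phase. At this level, the step is more uphill than the roughly thermoneutral one that the forecaster expected. This step's reaction energy is better taken from ωB97M-V/def2-TZVP, which on the same geometries gives +17.8 kcal/mol.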